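A methoxy oxygen on a methylene carbon and a hydroperoxy group on the neighbouring carbon are what the structures place at the reacting atoms in `C[O:1][CH2:7][C:4](C)(N)[O:6]O>>C[O:1][C:4](C)(N)[CH2:7][O:6]O`. Sorted by what happens to the bonds, this step stands with steps that start from one molecule, from two public data sets, recomputed alike, in which likewise two carbon-oxygen bonds form and two carbon-oxygen bonds break. The class takes in which changing bonds share an atom and leaves out all else in a structure; in size the members go up to 9 non-hydrogen atoms. The reactant is one open-chain molecule without formal charge. O1 carries the methyl of the methoxy group and is bonded to C7, a methylene carbon with two hydrogens. C7 is bonded to C4, a carbon with no hydrogen, which bears a methyl group, an amino group and O6. O6 is the oxygen of the hydroperoxy group that is bonded to carbon; the second oxygen of that group carries the hydrogen. C4-O6 breaks and C7-O1 breaks, while C4-O1 forms and C7-O6 forms. At the saddle point, C4, O1, C7 and O6 form a ring of four atoms. In the product, C4 bears the methoxy group through the new C4-O1 bond, next to its amino and methyl groups, and C7 bears the hydroperoxy group through the new C7-O6 bond. The geometries come from B3LYP-D3(BJ)/def2-SVP; the barriers, electronic energies in the gas phase, count from the minimum at the reactant end of the path. From B3LYP/def2-SVP to B3LYP-D3(BJ)/def2-SVP this step's barrier goes from 63.7 kcal/mol to 62.9 kcal/mol: by -0.8 kcal/mol. For that change the class's median is -0.3 kcal/mol over 127 steps computed alike; eight of ten lie between -0.6 kcal/mol and 0.0 kcal/mol; this step lies under the lower end of that span. -0.3 kcal/mol: so small is the class's median move between B3LYP/def2-SVP and B3LYP-D3(BJ)/def2-SVP; for a next step of this class computed alike the allowance is what matters, 0.3 kcal/mol around the barrier at B3LYP/def2-SVP with the median added; eight of ten or more of the counted steps lay inside. Taken as it is, this step's barrier at B3LYP/def2-SVP misses the one at B3LYP-D3(BJ)/def2-SVP by 0.8 kcal/mol; the sum with the median, 63.4 kcal/mol, is 0.5 kcal/mol off, outside the allowance. The 127 steps counted include this step.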